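How do I think my way through this step, `COC[S-:6].COc1ccc([S:3][S:9]C)cc1>>COC[S:6][S:9]C.COc1ccc([S-:3])cc1`?

Let us begin with what sits on the reacting atoms. S6 carries the formal negative charge and is bonded to a methylene carbon, and that carbon also bears a methoxy group. S9 carries a methyl group and is bonded to S3. S3 stands on a benzene ring, with a methoxy group at the opposite ring position. Now compare the two sides of the arrow: S6-S9 forms and S9-S3 breaks. S9 keeps its methyl group throughout.

As drawn, from left to right, this step is a thiol-disulfide exchange, in which a thiolate attacks one sulfur of a disulfide and the other sulfur leaves as a thiolate. This calculation treats one thiolate anion and one disulfide in a continuum model of the solvent, with no explicit solvent molecule and with no thiol or added base. For the names we need from here on, partner A is `COC[S-:6]`, which bears S6, and partner B is `COc1ccc([S:3][S:9]C)cc1`, which bears S3 and S9.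

That leaves several open questions. How long are the two bonds at the transition state, and how far has each come? Which partner hands over charge, and what does each pay to get into shape? How high is the barrier, and where does the step end?

Take the geometry to begin with. In the calculation the old bond starts out with S9-S3 measuring 2.11 Å at the reactant end of the path. The optimised saddle point has S6-S9 at 2.59 Å and S9-S3 at 2.43 Å at the transition state. The new bond ends up with S6-S9 measuring 2.09 Å at the product end of the path.

Lengths alone leave the progress of each bond open, and for that we turn to bond orders. Here, by bond order is meant the Wiberg bond order in the IAO basis, by charge the IAO charge, at B3LYP-D3(BJ)/ma-def2-SVP (with p functions on hydrogen). The saddle point carries an S6-S9 bond order of 0.42 at the transition state and an S9-S3 bond order of 0.54. S6-S9 has covered 42% of the way to its product bond order, and S9-S3 has covered 44% of the way to its product bond order. On average the two forming and breaking bonds stand at 43% of their change in bond order, and the saddle point is central.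

Which partner gives electrons? The attacking sulfur shows a charge of -0.89 e on S6 at the reactant end of the path and a charge of -0.49 e on S6 at the transition state. The sulfur that leaves shows a charge of 0.01 e on S3 at the reactant end of the path and a charge of -0.30 e on S3 at the transition state. Partner A has given up 0.44 e of charge at the transition state.

Now we come to the energies. The level is ωB97M-V/def2-TZVP//B3LYP-D3(BJ)/ma-def2-SVP (with p functions on hydrogen) in a conductor-like polarizable continuum model of water, the energies are given in electronic energy with zero-point energy and a barrier is counted from the complex of the two partners, unless something else is named; the geometries were optimised in that medium too. Which pairing of filled and empty orbitals lies closer? The gap from the HOMO of partner A to the LUMO of partner B at B3LYP-D3(BJ)/ma-def2-SVP (with p functions on hydrogen), 3.5 eV, is smaller than the gap from the HOMO of partner B to the LUMO of partner A at B3LYP-D3(BJ)/ma-def2-SVP (with p functions on hydrogen), 6.9 eV.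

What does each partner pay to reach its saddle-point shape? The electronic distortion energy of partner A at B3LYP-D3(BJ)/ma-def2-SVP (with p functions on hydrogen) in a conductor-like polarizable continuum model of water, 0.2 kcal/mol, is smaller than that of partner B, 10.9 kcal/mol. Next comes an electronic interaction energy of -13.6 kcal/mol between the two distorted partners at the transition state at B3LYP-D3(BJ)/ma-def2-SVP (with p functions on hydrogen) in a conductor-like polarizable continuum model of water.

How high is the step, then? The calculation gives a 10.8 kcal/mol barrier at ωB97M-V/def2-TZVP//B3LYP-D3(BJ)/ma-def2-SVP (with p functions on hydrogen) in a conductor-like polarizable continuum model of water, in electronic energy with zero-point energy, above the complex of the two partners.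

And where does the step end? The path finishes with a reaction energy of -3.5 kcal/mol at ωB97M-V/def2-TZVP//B3LYP-D3(BJ)/ma-def2-SVP (with p functions on hydrogen) in a conductor-like polarizable continuum model of water, in electronic energy with zero-point energy, between the minima at the two ends of the path.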